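Which bonds have to be made and which broken to get from one side to the other of `C[C:1]#[N+:4][CH-:5]/[C:7](C)=[N:2]/c1ccc(F)cc1>>C[c:1]1[n:4][cH:5][c:7](C)[n:2]1-c1ccc(F)cc1`?

As drawn, from left to right, this step is a ring closure of a C-imidoyl nitrile ylide to an imidazole.

C1-N2 is the one new bond. Its two atoms are the ends of an open chain in the reactant, and that chain runs C1, N4, C5, C7, N2. No bond between labelled atoms is gone in the drawing. On the reactant side, C1 is joined to N4 by a triple bond, and N4 carries a formal positive charge. C5, its neighbour, carries a formal negative charge and one hydrogen. A single bond joins C5 to C7, and a double bond joins C7 to N2. Outside the chain, C1 and C7 each bear a methyl group, and N2 bears a para-fluorophenyl group.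

The product is a neutral imidazole, a ring of five atoms in which one carbon stands between the two nitrogens. Written with alternating bonds, the ring has a double bond at C1-N4, where the reactant has a triple bond. C5-C7 rises to a double bond, and C7-N2 drops to a single bond. N2 now has three partners: C1, C7 and the fluorophenyl ring.

A reaction energy is the difference between the reactant and the product, each at its lowest located minimum; the energies are electronic, in the gas phase; the geometries come from B3LYP-D3(BJ)/def2-SVP and stay the same at both levels. At M06-2X/def2-TZVP this step's reaction energy is -61.7 kcal/mol; at ωB97M-V/def2-TZVP it is -64.3 kcal/mol, a shift of -2.6 kcal/mol. In this class, with 43 steps counted, the same change of level shifts the reaction energy by -1.8 kcal/mol in the median, by -2.5 kcal/mol to -1.3 kcal/mol in eight of ten; this step is among those counted and lies under that span. For a further step of this class, take 1.8 kcal/mol off its reaction energy at M06-2X/def2-TZVP to estimate the one at ωB97M-V/def2-TZVP, allowing 0.7 kcal/mol, as far as that span reaches from the median; what the margin covers is the shift's spread among the counted steps, not the error of either level. On this step: -61.7 kcal/mol less 1.8 kcal/mol gives -63.5 kcal/mol; the value computed at ωB97M-V/def2-TZVP is -64.3 kcal/mol; the difference, 0.8 kcal/mol, is outside the margin.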